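`CC(=O)N(C)c1ccc[c:5]([N+:7]#[C-:6])c1`

A: Start at the ring carbon C5. It carries an isocyano group, bonded through its nitrogen N7, and the terminal atom of that group is the carbon C6.

B: What sits next to C5 on the ring?

A: Two ring carbons, each with one hydrogen. Beyond one of them stands the ring carbon that bears the amide nitrogen, which puts the two substituents meta to each other.

B: And that amide nitrogen?

A: It bears a methyl group and an acetyl group, and its third bond goes to the ring.

B: What are the formal charges in the isocyano group?

A: N7 is drawn with a plus charge and C6 with a minus charge, with a triple bond between them.

B: Write out the whole change as drawn.

A: Here it is: `CC(=O)N(C)c1ccc[c:5]([N+:7]#[C-:6])c1>>CC(=O)N(C)c1ccc[c:5]([C:6]#[N:7])c1`.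

B: Which bonds change?

A: C5-N7 breaks and C5-C6 forms. C6 and N7 stay joined by a triple bond on both sides of the arrow, and the product carries a cyano group on C5, with the formal charges gone.

B: So the pair of atoms stays on the same ring carbon and changes the end by which it is attached?

A: Yes. Both changes belong to a single step, with one saddle point between reactant and product.

B: Does the amide group take part?

A: None of its bonds changes: the carbonyl group, the two methyl groups and the bond to the ring are the same on both sides. The six-membered ring also stands unchanged on the right of the arrow.

B: How high is that saddle point?

A: Each number in a solvent rests on single points at the gas-phase geometries, in electronic energy at B3LYP-D3(BJ)/def2-SVP, and is set against the gas phase; the barrier is counted from the minimum at the reactant end of the path; up to 0.5 kcal/mol counts as about the same.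

A: The calculation finds a barrier of 42.0 kcal/mol in the gas phase.

B: In the product, C6 is bonded to both C5 and N7, and N7 is the terminal atom.

A: With the conductor-like model, acetonitrile raises the barrier by 0.3 kcal/mol; toluene raises it by 0.2 kcal/mol: both count as about the same as in the gas phase.

B: With SMD, acetonitrile lowers the barrier by 0.4 kcal/mol; toluene lowers it by 0.3 kcal/mol: both count as about the same as in the gas phase.

A: Between the conductor-like model and SMD the barrier differs most for acetonitrile: by 0.7 kcal/mol, SMD's being the lower.

B: Charges are IAO charges.

A: The labelled atoms are the ring carbon C5 and the isocyano atoms C6 and N7, and at them C5-N7 breaks and C5-C6 forms.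

B: The labelled atoms bear about as much charge, whatever its sign, at the transition state as at the reactant end of the path.

A: Take 100 steps computed alike whose labelled atoms bear about as much charge, signs aside, at the transition state: acetonitrile in the conductor-like model lowers the barrier in 51 of them, leaves it about the same in 33 and raises it in 16; this step is among the 33 with about the same barrier; in SMD acetonitrile leaves this step's barrier about the same.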